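`COC(OC)c1ccc(-[c:2]2[n:6][n:5][n:4](C)[n:3]2)o1`

A: In the tetrazole ring, C2 carries the furan ring and N4 carries the methyl group. The far side of the furan ring bears a carbon with two methoxy groups. N3 lies between C2 and N4, and neither N5 nor N6 carries a group.

B: Draw the whole step for me.

A: Drawn out, the step is `COC(OC)c1ccc(-[c:2]2[n:6][n:5][n:4](C)[n:3]2)o1>>COC(OC)c1ccc([C:2]#[N+:3][N-:4]C)o1.[N:6]#[N:5]`. As drawn, from left to right, this step is a loss of dinitrogen from a 2,5-disubstituted tetrazole to a nitrile imine.

B: Which bonds break?

A: C2-N6 and N4-N5 break. N5 and N6 leave as a molecule of dinitrogen, while N3 stays between C2 and N4.

B: And what was expected from the structures alone?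

A: The forecaster thought N4-N5 weak and C2-N6 stronger. It expected N4-N5 to stretch well ahead of C2-N6. The forecaster reasoned that the products would be less stable than the reactant, so the transition state should resemble the products and be late. The forecaster pictured a single saddle with no intermediate, so it expected one stage. The forecaster judged that this loss of dinitrogen would demand considerable heating. It reasoned that the aryl group should give the forming dipole some stabilization, and it guessed its barrier from those two thoughts.

B: From what are the energies counted?

A: Barriers are counted from the minimum at the reactant end of the path; unless something else is named they are given in electronic energy, in the gas phase, at B3LYP-D3(BJ)/def2-SVP.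

B: And the bond orders?

A: Bond orders are Wiberg bond orders in the IAO basis.

B: Then take C2-N6 and N4-N5 on the climb. Where do they stand?

A: 50% into the stretch of the path in which the bonds change, the electronic energy at B3LYP-D3(BJ)/def2-SVP in the gas phase stands at 43.3 kcal/mol above the minimum at the reactant end of the path; C2-N6 is 1.76 Å long (bond order 0.60), N4-N5 is 2.07 Å long (0.41).

B: Where does the transition state lie?

A: The transition state lies at 53% of the stretch of the path in which the bonds change. The blind forecast that the path would run in one stage holds: the path runs in one stage. As for its position, the blind forecast that the transition state would be late holds: the two breaking bonds have made 66% of their change in bond order at the transition state, on average: by that measure (under 40% early, over 60% late) it is late; where it lies on the way, in per cent of the stretch, is another measure.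

B: How high is that saddle?

A: The calculation gives a barrier of 51.1 kcal/mol in electronic energy above the minimum at the reactant end of the path at ωB97M-V/def2-TZVP//B3LYP-D3(BJ)/def2-SVP in the gas phase. The path itself has a barrier of 43.5 kcal/mol in electronic energy above the minimum at the reactant end of the path at B3LYP-D3(BJ)/def2-SVP in the gas phase. The blind forecast of 39.0 kcal/mol for the barrier in electronic energy above the minimum at the reactant end of the path at B3LYP-D3(BJ)/def2-SVP in the gas phase came out 4.5 kcal/mol too low.

B: Do the two breaking bonds change together or one after the other?

A: The blind forecast that N4-N5 would change before C2-N6 along the path has the numbers leaning in its favour: the lengths and bond orders on the climb put N4-N5 ahead, though the lead is not large enough on every measure for a firm call.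

B: What of C2-N6 and N4-N5 beyond the saddle?

A: 97% into the stretch of the path in which the bonds change, the electronic energy at B3LYP-D3(BJ)/def2-SVP in the gas phase stands at 30.1 kcal/mol above the minimum at the reactant end of the path; C2-N6 is 2.40 Å long (bond order 0.09), N4-N5 is 2.52 Å long (0.08). At 97% of that stretch the path is not yet at its end: the energy there lies 8.7 kcal/mol above the minimum at the product end of the path. The step has a 21.4 kcal/mol reaction energy in electronic energy between the minima at the two ends of the path at B3LYP-D3(BJ)/def2-SVP in the gas phase.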